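`C[N+:9](=[CH2:2])[CH-:1]/[CH:3]=[C:8](/F)[CH3:6]`

Fluorine and the methyl carbon C6 sit on C8, and a methyl group and the methylene carbon C2 sit on N9, in the step `C[N+:9](=[CH2:2])[CH-:1]/[CH:3]=[C:8](/F)[CH3:6]>>C[N:9]([CH3:2])/[CH:1]=[CH:3]\[C:8](F)=[CH2:6]`. As drawn, from left to right, this step is a [1,6] shift of hydrogen from a methyl group, cis to the dipole on the far carbon of the vinyl group, to the methylene end of a vinyl azomethine ylide, giving an N-methyl-1-aminodiene. In the reactant, N9 carries the formal positive charge and is drawn double to C2; its neighbour C1 bears a hydrogen and the formal negative charge and is joined by a single bond to C3, which is drawn double to C8. H6 passes from C6 to C2: the H6-C6 bond breaks and the H6-C2 bond forms. C6-C8 rises to a double bond, C3-C1 rises to a double bond, C8-C3 drops to a single bond and N9-C2 drops to a single bond. In the product, C2 is a methyl group on a neutral N9, C6 is a methylene end on C8, and both formal charges are gone. Both barriers are electronic energies in the gas phase, counted from the reactant at its lowest located minimum, on geometries from B3LYP-D3(BJ)/def2-SVP. This step's barrier reads 9.6 kcal/mol at M06-2X/def2-TZVP and 8.9 kcal/mol at ωB97M-V/def2-TZVP, a move by -0.7 kcal/mol. In its class the 127 steps computed alike have a median move of -0.6 kcal/mol; eight of ten moves range from -1.2 kcal/mol to 0.0 kcal/mol: this step lies inside that span. The ωB97M-V/def2-TZVP barrier of a next step computed alike is estimated from its M06-2X/def2-TZVP barrier by adding the class's median, and 0.6 kcal/mol is the allowance: of the steps counted, eight of ten or more bear that out. With no median added, this step's two barriers, 9.6 kcal/mol and 8.9 kcal/mol, are 0.7 kcal/mol apart; with the median added the sum reads 9.0 kcal/mol and misses by 0.1 kcal/mol: within the allowance. The 127 steps counted include this step.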